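`COC1=[CH:7][C@:1]2(CO)[N:8]=[N:5][C@H:9]1[N:11]=[N:3]2>>COc1[cH:9][n:5][n:8][c:1](CO)[cH:7]1.[N:11]#[N:3]`

`C[C:4]1=[CH:7][C@@:1]2(CO)[N:8]=[N:5][C@@H:9]1[N:11]=[N:3]2>>C[c:4]1[cH:9][n:5][n:8][c:1](CO)[cH:7]1.[N:11]#[N:3]`

The two reactions shown share their class: either one, taken from left to right as drawn, is a retro-Diels-Alder loss of dinitrogen from the bicyclic adduct of an azine and an alkyne.

The single change between the two structures is the group on C4: a methoxy group in the methoxy member, a methyl group in the methyl member. On the left-hand side of each reaction stands one bicyclic molecule with the bridgeheads C1, which carries a hydroxymethyl group, and C9, which carries a hydrogen. Three two-atom bridges join them: C7 and C4, N8 and N5, N3 and N11, each pair drawn with a double bond. On the right-hand side stand two molecules: a six-membered ring of C1, C7, C4, C9, N5 and N8, and dinitrogen, made up of N3 and N11. Two bonds are gone, C1-N3 and C9-N11. N3-N11, double on the left, is a triple bond on the right. The six ring bonds on the right are drawn alike: C1-N8, C1-C7 and C9-N5 are single bonds on the left and gain double-bond character, and N5-N8 is a double bond on the left. C4 is bonded to C9 and to C7. On the left-hand side the changed group therefore sits next to C9, an atom whose bond to N11 is broken. On the right-hand side it sits on a ring carbon between C7 and C9.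

Lower means further towards the negative; at 1.0 kcal/mol or less apart, two reaction energies are too close to call; structures are not part of the comparison: reactants and products are those optimised at B3LYP-D3(BJ)/def2-SVP for both levels; the four reaction energies are electronic energies, computed for the gas phase; for both members the reaction energy is taken between the separate, relaxed molecules of the two sides, right-hand side less left-hand side.

At B3LYP/def2-SVP the reaction energy of the methoxy member is -67.7 kcal/mol and that of the methyl member -63.6 kcal/mol: the methoxy member is lower in reaction energy by 4.1 kcal/mol.

At B3LYP-D3(BJ)/def2-SVP, -62.6 kcal/mol is computed as the reaction energy of the methoxy member, -58.4 kcal/mol as that of the methyl member: a difference of 4.2 kcal/mol, and the methoxy member lies lower.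

On paper, the methyl member's reaction forwards and the methoxy member's backwards add up to an exchange, whose energy is the methyl member's reaction energy less the methoxy member's.

As the level changes, the methoxy member's reaction energy shifts by +5.1 kcal/mol, the methyl member's by +5.2 kcal/mol; the difference reads +4.1 kcal/mol at B3LYP/def2-SVP and +4.2 kcal/mol at B3LYP-D3(BJ)/def2-SVP and so changes by 0.1 kcal/mol.

The count for this class covers 53 pairs built from 42 reactions: a reaction energy shifts by 5.1 kcal/mol in the median, a difference by 0.1 kcal/mol (sizes only); eight in ten differences change by 0.3 kcal/mol at most; 30 pairs can be ranked at B3LYP/def2-SVP, and at B3LYP-D3(BJ)/def2-SVP the ranking is unchanged in 28, reversed in none and lost, as too close, in 2; this pair is one of the pairs counted for the class.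

On a further pair from this class, the difference at B3LYP/def2-SVP serves as the estimate at B3LYP-D3(BJ)/def2-SVP, to within 0.3 kcal/mol eight times out of ten; the ranking is kept in 28 of 30 ranked pairs; one reaction energy alone shifts by 5.1 kcal/mol in the median, at least double the 0.1 kcal/mol of a difference; the 0.3 kcal/mol reflects how the differences scatter, not how accurate either level is.

In this pair the difference changes by 0.1 kcal/mol, within the rule's 0.3 kcal/mol; at B3LYP/def2-SVP as at B3LYP-D3(BJ)/def2-SVP, the lower reaction energy belongs to the methoxy member.

How often such an estimate holds was counted on some computed cases of the class; for further cases it may hold less often.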